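The question is which bonds change in `C[C:8]1=[C:4](c2cccc(F)c2)[CH2:9]C[CH2:3]1>>C[C:8]1=[CH:3]C[CH:9]=[C:4]1c1cccc(F)c1.[H][H]` and how high the barrier of this step is. The reactant `C[C:8]1=[C:4](c2cccc(F)c2)[CH2:9]C[CH2:3]1` is a cyclopentene whose ring double bond joins C8 and C4. C8 carries a methyl group, and C4 carries a fluorophenyl group with its fluorine in a meta position. The reacting carbons stand next to these two atoms: C3 is bonded to C8 and C9 is bonded to C4. Each is a ring methylene carbon with two hydrogens, among them H3 on C3 and H9 on C9. One further methylene carbon closes the ring between C3 and C9. The step drawn here, read from left to right, is a loss of dihydrogen from a five-membered ring (a 1,4-elimination across the ring). H9-C9 breaks, C3-H3 breaks, and H9-H3 forms, which gives dihydrogen `[H][H]`. In the ring, C4-C8 drops to a single bond, while C9-C4 and C8-C3 each rise to a double bond. The product `C[C:8]1=[CH:3]C[CH:9]=[C:4]1c1cccc(F)c1` is a cyclopentadiene, with C3 and C9 now bearing one hydrogen each. Counted from the reactant at its lowest located minimum: electronic energies, gas phase, geometries from B3LYP-D3(BJ)/def2-SVP throughout. At M06-2X/def2-TZVP this step's barrier is 65.8 kcal/mol, at ωB97M-V/def2-TZVP 64.6 kcal/mol: a move by -1.2 kcal/mol. The class's own record, 266 steps computed alike: a median move of -1.1 kcal/mol, eight of ten from -1.7 kcal/mol to -0.9 kcal/mol: this step lies inside that span. Take what M06-2X/def2-TZVP gives for the barrier of a next step computed alike, add the class's median, and the result estimates the ωB97M-V/def2-TZVP barrier within an allowance of 0.6 kcal/mol: eight of ten or more of the counted steps lay inside. Before anything is added, this step's two barriers stand 1.2 kcal/mol apart; counting the median in, the sum is 64.7 kcal/mol, the distance 0.1 kcal/mol: within the allowance. This step is itself among the 266 steps counted.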